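`C=C[CH:2]=[C:9]=O.C1CO[CH:6]=[CH:5]C1`

The bonds to be made and changed join C2, C5, C6 and C9 in `C=C[CH:2]=[C:9]=O.C1CO[CH:6]=[CH:5]C1>>C=C[C@@H:2]1[C:9](=O)[C@H:5]2CCCO[C@@H:6]12`. The step drawn here, read from left to right, is a [2+2] cycloaddition of a ketene with an alkene to a cyclobutanone. C2-C6 forms and C9-C5 forms, linking the two molecules at both ends of each reacting unit. C2-C9, the carbon-carbon double bond of the ketene, drops to a single bond, and C5-C6, the double bond of the alkene, drops to a single bond. The ketene is a vinylketene with a chain of four carbons: C9 carries the oxygen, while C2 carries one hydrogen and the vinyl group. The alkene is a dihydropyran, a six-membered ring of one oxygen, three methylene carbons and the two alkene carbons. C6 is bonded to the ring oxygen, C5 to a methylene carbon, and each carries one hydrogen. In the product, C9 is a ketone carbon flanked by C2 and C5. The four-membered ring is fused to the six-membered oxygen ring at C5-C6. C2, C5 and C6 are stereocentres, each drawn with a defined configuration. A solvent model enters by single points alone, on the geometries optimised in the gas phase; every barrier here is an electronic energy at B3LYP-D3(BJ)/def2-SVP; as its zero a barrier has the separated molecules. This step's barrier stands at 11.6 kcal/mol in the gas phase and at 4.8 kcal/mol in a conductor-like polarizable continuum model of acetonitrile, and the shift is -6.8 kcal/mol. Across the 72 steps counted in this class, this change of medium moves the barrier by -3.5 kcal/mol in the median; -5.8 kcal/mol to -1.8 kcal/mol covers eight of ten steps; this step, itself counted, lies below that span. With a further step of the class in view, the class's rule gives that step's barrier in the conductor-like model of acetonitrile as the one in the gas phase less 3.5 kcal/mol, in most cases within 2.3 kcal/mol, the farthest that the span runs from its median; the margin is as wide as the shift scatters in the class and says nothing of a model's accuracy; with 2.3 kcal/mol of margin on 3.5 kcal/mol, eight cases of ten share the sign of the shift, while its size runs from -5.8 kcal/mol to -1.8 kcal/mol. Carried out on this step, the rule gives 11.6 kcal/mol less 3.5 kcal/mol, that is 8.1 kcal/mol, and the calculation in the conductor-like model of acetonitrile has 4.8 kcal/mol; the gap, 3.3 kcal/mol, lies outside the margin; with nothing taken off the gap would be 6.8 kcal/mol.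

How often such an estimate holds was counted on some computed cases of the class; for further cases it may hold less often.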